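How much does the barrier of this ring closure depend on the level of theory?

Let us start with the drawing, because the groups are all there to read: `CC(=O)[N-:1]/[N+:7](C)=[N:4]/C.COC[CH:5]=[CH2:6]>>COC[C@H:5]1[N:4](C)[N:7](C)[N:1](C(C)=O)[CH2:6]1`. On the left, N1 carries an acetyl group and the formal negative charge. Its neighbour N7, the middle atom of the nitrogen chain, carries a methyl group and the formal positive charge. N4, at the other end of the chain, also carries a methyl group. In the alkene, C5 bears the methoxymethyl group, while C6 is a methylene end with no other group on it.

The step drawn here, read from left to right, is a 1,3-dipolar cycloaddition of an azimine to an alkene. Two bonds form, N4-C5 and N1-C6. N4-N7 drops to a single bond, and C5-C6 drops to a single bond. The product is a ring of five atoms, three nitrogens in a row and two carbons. The saddle point of this step has the exo shape.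

That saddle point and the minima on both sides were optimised at B3LYP-D3(BJ)/def2-SVP, and four other levels are single points on those same geometries. The level is B3LYP-D3(BJ)/def2-SVP in the gas phase and the energies are given in electronic energy, unless something else is named; a barrier is counted from the separated molecules. Two questions are open now. What does each of the other levels do to the barrier? And what is the barrier at each of them?

Take the shifts one at a time. First, in electronic energy in the gas phase, the change from B3LYP-D3(BJ)/def2-SVP to B3LYP/6-31G(d)//B3LYP-D3(BJ)/def2-SVP raises the barrier, counted from the separated molecules, by 11.1 kcal/mol. Second, in electronic energy in the gas phase, the change from B3LYP-D3(BJ)/def2-SVP to PBE0-D3(BJ)/def2-SVP//B3LYP-D3(BJ)/def2-SVP moves the barrier, counted from the separated molecules, by 0.7 kcal/mol, which counts as about the same. Third, in electronic energy in the gas phase, the change from B3LYP-D3(BJ)/def2-SVP to ωB97M-V/def2-TZVP//B3LYP-D3(BJ)/def2-SVP raises the barrier, counted from the separated molecules, by 8.2 kcal/mol. Fourth, in electronic energy in the gas phase, the change from B3LYP-D3(BJ)/def2-SVP to ωB97X-D/def2-TZVP//B3LYP-D3(BJ)/def2-SVP raises the barrier, counted from the separated molecules, by 9.0 kcal/mol.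

Now for the barriers themselves, taken in the same order. On the geometries optimised at B3LYP-D3(BJ)/def2-SVP, the saddle point's and those of the minima on both sides, the barrier in electronic energy above the separated molecules in the gas phase comes to 3.3 kcal/mol at B3LYP-D3(BJ)/def2-SVP, 14.4 kcal/mol at B3LYP/6-31G(d), 2.6 kcal/mol at PBE0-D3(BJ)/def2-SVP, 11.5 kcal/mol at ωB97M-V/def2-TZVP and 12.4 kcal/mol at ωB97X-D/def2-TZVP.

What about the two ends of the path, the separated molecules and the finished ring? For this closure the calculation finds a reaction energy in electronic energy between the separate, relaxed molecules of the two sides at B3LYP-D3(BJ)/def2-SVP in the gas phase that comes to -47.5 kcal/mol. Beside it stands a reaction energy in electronic energy between the separate, relaxed molecules of the two sides at B3LYP/6-31G(d)//B3LYP-D3(BJ)/def2-SVP in the gas phase that comes to -37.5 kcal/mol. Then comes a reaction energy in electronic energy between the separate, relaxed molecules of the two sides at PBE0-D3(BJ)/def2-SVP//B3LYP-D3(BJ)/def2-SVP in the gas phase that comes to -55.6 kcal/mol. Next is a reaction energy in electronic energy between the separate, relaxed molecules of the two sides at ωB97M-V/def2-TZVP//B3LYP-D3(BJ)/def2-SVP in the gas phase that comes to -49.3 kcal/mol. Finally, there is a reaction energy in electronic energy between the separate, relaxed molecules of the two sides at ωB97X-D/def2-TZVP//B3LYP-D3(BJ)/def2-SVP in the gas phase that comes to -47.6 kcal/mol.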